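The 2-chlorophenyl member is drawn as `C[C@H:1]1[C:4](=O)[CH:9]=[C:3]1c1ccccc1Cl>>C/[CH:1]=[C:3](/c1ccccc1Cl)[CH:9]=[C:4]=O`, and the pentafluorophenyl member as `C[C@@H:1]1[C:4](=O)[CH:9]=[C:3]1c1c(F)c(F)c(F)c(F)c1F>>C/[CH:1]=[C:3](/c1c(F)c(F)c(F)c(F)c1F)[CH:9]=[C:4]=O`. Read from left to right, both reactions drawn here are of one class: each is an electrocyclic ring opening of a cyclobutenone to a vinylketene.

The single change between the two structures is the aryl ring on C3: a 2-chlorophenyl ring in the 2-chlorophenyl member, a pentafluorophenyl ring in the pentafluorophenyl member. The chlorine atom stands on the ring carbon next to the one bonded to C3; the pentafluorophenyl ring carries a fluorine atom on each of its five other carbons. Each reactant is a cyclobutenone, its four-membered ring running through C1, C4, C9 and C3 in that order. C1 is a saturated carbon bearing a methyl group and a hydrogen, C4 is the carbonyl carbon, C9 bears one hydrogen, and a double bond joins C9 to C3. In both members the bond that breaks is C4-C1, and no bond forms between atoms that were unbonded in the reactant. In the same step, C4-C9 rises to a double bond, C3-C1 rises to a double bond, and C9-C3 drops to a single bond. C3, the atom bearing the varied group, is no end of the breaking bond C4-C1; it is next to C1, one end of that bond, and it is an end of C3-C1 and of C9-C3. Each product is an open chain with the ketene carbon C4 at one end and the methyl group on C1 at the other, and the varied ring stays on C3.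

The geometries come from the gas phase for both media; no lower barrier is named where the two lie within 1.0 kcal/mol; the zero of both barriers is the reactant at its lowest located minimum; the barriers are given in electronic energy, all of them at B3LYP-D3(BJ)/def2-SVP. The 2-chlorophenyl member comes to a barrier of 29.5 kcal/mol in the gas phase, the pentafluorophenyl member to one of 30.7 kcal/mol; the gap is 1.2 kcal/mol, and the lower barrier is the 2-chlorophenyl member's. For the 2-chlorophenyl member the barrier in a conductor-like polarizable continuum model of toluene is 30.6 kcal/mol, for the pentafluorophenyl member it is 31.7 kcal/mol: the 2-chlorophenyl member has the lower barrier, by 1.1 kcal/mol. Going from the gas phase to the conductor-like model of toluene, the barrier of the 2-chlorophenyl member moves by +1.1 kcal/mol, that of the pentafluorophenyl member by +1.0 kcal/mol; taken as the pentafluorophenyl member's barrier less the 2-chlorophenyl member's, the gap is +1.2 kcal/mol in the gas phase and +1.1 kcal/mol in the conductor-like model of toluene, a move of 0.1 kcal/mol. Over 350 counted pairs, made of 307 reactions of this class, a barrier's move has a median size of 0.8 kcal/mol, a gap's move one of 0.2 kcal/mol, and eight of ten gaps move by no more than 0.4 kcal/mol; where the gap is called in the gas phase, in 237 pairs, the order holds in the conductor-like model of toluene in 224, turns in none and is too close to call in 13; this pair is among those counted. With a further pair of the class in view, carry the gap over from the gas phase to the conductor-like model of toluene unchanged and allow 0.4 kcal/mol, which covers eight cases of ten; against a gap's 0.2 kcal/mol, a barrier's own median move is 0.8 kcal/mol: twice as much or more; these numbers leave aside how near the continuum model comes to the truth. This pair's own move of the gap, 0.1 kcal/mol, lies within the 0.4 kcal/mol that covers eight cases of ten; the pair's order holds: the 2-chlorophenyl member has the lower barrier in the gas phase and in the conductor-like model of toluene.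

How often such an estimate holds was counted on some computed cases of the class; for further cases it may hold less often.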